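`N#C/[CH:8]=[CH:3]/[CH:9]=[CH2:1].O=[N+]([O-])[CH:6]=[CH2:7]`

I start with the ring in which the bonds change. At the saddle point the reacting atoms C1, C9, C3, C8, C7 and C6 form a ring of six, and the approach is endo. I write the step out to keep the labels straight: `N#C/[CH:8]=[CH:3]/[CH:9]=[CH2:1].O=[N+]([O-])[CH:6]=[CH2:7]>>N#C[C@@H:8]1[CH:3]=[CH:9][CH2:1][C@H:6]([N+](=O)[O-])[CH2:7]1`.

The diene is `[CH2:1]=[CH:9]/[CH:3]=[CH:8]/C#N`. Its cyano group stands on C8, and C1 is the methylene end. The other molecule is `[CH2:7]=[CH:6][N+](=O)[O-]`. Its nitro group stands on C6, and C7 is its methylene end.

Now the bonds. C1-C6 forms. C8-C7 forms. C9-C3 rises to a double bond. C1-C9 drops to a single bond. C3-C8 drops to a single bond. C6-C7 drops to a single bond. The product is `N#C[C@@H]1C=CC[C@H]([N+](=O)[O-])C1`, a cyclohexene with the cyano and nitro groups on ring carbons.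

That settles the structures. Now I need an energy, and I fix my convention: the level is B3LYP-D3(BJ)/def2-SVP in the gas phase and the energies are given in electronic energy, unless something else is named; a barrier is counted from the separated molecules. The saddle point and the minima on both sides were optimised there, and every other level is a single point on those structures.

How high is the barrier at the geometry's own level? What does each of the other levels make of the same saddle point? I take them by name, one after another.

The optimisation level itself yields a barrier of 10.4 kcal/mol in electronic energy above the separated molecules at B3LYP-D3(BJ)/def2-SVP in the gas phase. With the dispersion term left out I get a barrier of 20.2 kcal/mol in electronic energy above the separated molecules at B3LYP/def2-SVP//B3LYP-D3(BJ)/def2-SVP in the gas phase. On that term itself, at B3LYP-D3(BJ)/def2-SVP, in electronic energy, the D3(BJ) dispersion term lowers the barrier, counted from the separated molecules, by 9.8 kcal/mol.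

Next I change the basis set and find a barrier of 14.6 kcal/mol in electronic energy above the separated molecules at B3LYP-D3(BJ)/def2-TZVP//B3LYP-D3(BJ)/def2-SVP in the gas phase. Then another functional, with a barrier of 15.6 kcal/mol in electronic energy above the separated molecules at M06-2X/def2-TZVP//B3LYP-D3(BJ)/def2-SVP in the gas phase. After it comes a barrier of 16.8 kcal/mol in electronic energy above the separated molecules at ωB97M-V/def2-TZVP//B3LYP-D3(BJ)/def2-SVP in the gas phase. The remaining level has a barrier of 18.3 kcal/mol in electronic energy above the separated molecules at ωB97X-D/def2-TZVP//B3LYP-D3(BJ)/def2-SVP in the gas phase.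

Now the reaction energies, in their own turn. The starting value is a -43.5 kcal/mol reaction energy in electronic energy between the separate, relaxed molecules of the two sides at B3LYP-D3(BJ)/def2-SVP in the gas phase. Beside it I note a -36.4 kcal/mol reaction energy in electronic energy between the separate, relaxed molecules of the two sides at B3LYP-D3(BJ)/def2-TZVP//B3LYP-D3(BJ)/def2-SVP in the gas phase. I also note a -44.3 kcal/mol reaction energy in electronic energy between the separate, relaxed molecules of the two sides at M06-2X/def2-TZVP//B3LYP-D3(BJ)/def2-SVP in the gas phase.

Only now the shifts, in the same order of levels. In electronic energy in the gas phase, the change from B3LYP-D3(BJ)/def2-SVP to B3LYP-D3(BJ)/def2-TZVP//B3LYP-D3(BJ)/def2-SVP raises the barrier, counted from the separated molecules, by 4.1 kcal/mol. In electronic energy in the gas phase, the change from B3LYP-D3(BJ)/def2-SVP to M06-2X/def2-TZVP//B3LYP-D3(BJ)/def2-SVP raises the barrier, counted from the separated molecules, by 5.2 kcal/mol. In electronic energy in the gas phase, the change from B3LYP-D3(BJ)/def2-SVP to ωB97M-V/def2-TZVP//B3LYP-D3(BJ)/def2-SVP raises the barrier, counted from the separated molecules, by 6.4 kcal/mol. In electronic energy in the gas phase, the change from B3LYP-D3(BJ)/def2-SVP to ωB97X-D/def2-TZVP//B3LYP-D3(BJ)/def2-SVP raises the barrier, counted from the separated molecules, by 7.9 kcal/mol.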